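What does the drawing show, before anyone trusts a number? In `C/[CH:5]=[CH:6]/[CH:2]=[O:3]` a methyl group sits on C5, C5 is double-bonded to C6, and C6 is joined to C2, which carries the carbonyl oxygen O3. In `CS/[CH:9]=[CH:7]/C` a methylthio group sits on C9 and a methyl group on C7, and C7 and C9 share the double bond. The step as drawn is `C/[CH:5]=[CH:6]/[CH:2]=[O:3].CS/[CH:9]=[CH:7]/C>>CS[C@@H:9]1[O:3][CH:2]=[CH:6][C@@H:5](C)[C@H:7]1C`. Two new bonds form, C5-C7 and O3-C9. C5-C6, C2-O3 and C7-C9 each drop to a single bond, and C6-C2 rises to a double bond. As drawn, from left to right, this step is a hetero-Diels-Alder reaction of a heterodiene with an alkene. The group on the alkene carbon without the donor sits under the heterodiene's two inner atoms, and the donor group on the alkene points away from them.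

The forecaster reasoned that the methylthio group would push electron density through the alkene to C7. It reasoned that the carbonyl would pull density from C5. The forecaster concluded that C7 should reach C5 first. It expected positive character to build at C9 and negative character to build on O3. The forecaster pictured O3 then swinging onto C9, with the oxygen-carbon bond forming later. The forecaster judged the sulfur stabilization only moderate, so it expected one transition state on a path of one stage. The forecaster thought the neutral aldehyde a sluggish partner and the sulfide a mild donor, and it guessed the barrier from those two judgements. The forecaster expected the transition state to sit around the middle of the path, with the carbon-carbon bond advanced and the oxygen-carbon bond still long.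

All of that still awaits a check. For the calculation, the level is B3LYP-D3(BJ)/def2-SVP in the gas phase, the energies are given in electronic energy and a barrier is counted from the complex of the two partners, unless something else is named. The bond orders are of Wiberg's kind, in the IAO basis.

What do C5-C7 and O3-C9 measure on the climb? 24% of the way along the stretch of the path in which the bonds change, the electronic energy at B3LYP-D3(BJ)/def2-SVP in the gas phase lies 16.0 kcal/mol above the complex of the two partners; C5-C7 measures 2.24 Å (bond order 0.23), O3-C9 measures 2.47 Å (0.09).

Where does the transition state lie? The transition state comes at 42% of the stretch of the path in which the bonds change. The blind forecast that the transition state would be central does not hold: the two forming bonds have made 38% of their change in bond order at the transition state, on average: by that measure (under 40% early, over 60% late) it is early; where it lies on the way, in per cent of the stretch, is another measure.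

How high is that saddle point? Its energy comes out as a barrier of 24.6 kcal/mol at ωB97M-V/def2-TZVP//B3LYP-D3(BJ)/def2-SVP in the gas phase, in electronic energy, above the complex of the two partners. On the path itself stands a barrier of 20.9 kcal/mol at B3LYP-D3(BJ)/def2-SVP in the gas phase, in electronic energy, above the complex of the two partners. The blind forecast of 23.0 kcal/mol for the barrier in electronic energy above the complex of the two partners at B3LYP-D3(BJ)/def2-SVP in the gas phase was 2.1 kcal/mol too high.

Do C5-C7 and O3-C9 change as one, or does one bond wait for the other? The blind forecast that C5-C7 would change before O3-C9 along the path holds: along the path O3-C9 lags behind C5-C7. In the calculation, C5-C7 is half changed at 40% of the stretch of the path in which the bonds change, and O3-C9 is half changed at 67% of that stretch.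

Does the path pause anywhere between those two changes? The blind forecast that the path would run in one stage holds: the path runs in one stage.

And where do C5-C7 and O3-C9 stand further on? 74% of the way along the stretch of the path in which the bonds change, the electronic energy at B3LYP-D3(BJ)/def2-SVP in the gas phase lies 10.5 kcal/mol above the complex of the two partners; C5-C7 measures 1.61 Å (bond order 0.90), O3-C9 measures 1.97 Å (0.56). At 74% of that stretch the path is not yet at its end: the energy there lies 30.6 kcal/mol above the minimum at the product end of the path. The whole step has a reaction energy of -20.1 kcal/mol at B3LYP-D3(BJ)/def2-SVP in the gas phase, in electronic energy, between the minima at the two ends of the path.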